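Across `O=[C:2]1[CH:8]=[C:5](c2ccccc2)[C@@H:4]1Cl>>O=[C:2]=[CH:8]/[C:5](c1ccccc1)=[CH:4]\Cl`, C2-C4 is the bond that has to break, and no new bond joins two atoms that were apart. C2-C8 rises to a double bond, C5-C4 rises to a double bond and C8-C5 drops to a single bond. The four-membered ring of the reactant opens, and C2 ends with two double bonds, one to oxygen and one to C8. The phenyl group stays on C5 and the chlorine on C4. The step drawn here, read from left to right, is an electrocyclic ring opening of a cyclobutenone to a vinylketene.

The saddle point and the minima on both sides were optimised at B3LYP-D3(BJ)/def2-SVP, and every other level named below is a single point on those geometries. What the drawn structures leave open concerns energy. How high is the barrier to opening the ring, and on which side of zero does the reaction energy fall? How far do these numbers differ from level to level?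

Barriers are counted from the reactant at its lowest located minimum; unless something else is named they are given in electronic energy, in the gas phase, at B3LYP-D3(BJ)/def2-SVP. For the ring opening, the calculation gives a 32.5 kcal/mol barrier in electronic energy above the reactant at its lowest located minimum at B3LYP-D3(BJ)/def2-SVP in the gas phase. For the balance of the step, it has a -0.4 kcal/mol reaction energy in electronic energy between the separate, relaxed molecules of the two sides at B3LYP-D3(BJ)/def2-SVP in the gas phase.

The next comparison keeps the functional of the geometry's level and exchanges the basis set. The single points yield a 32.5 kcal/mol barrier in electronic energy above the reactant at its lowest located minimum at B3LYP-D3(BJ)/6-31G(d)//B3LYP-D3(BJ)/def2-SVP in the gas phase. The two sides of the step come out with a 2.1 kcal/mol reaction energy in electronic energy between the separate, relaxed molecules of the two sides at B3LYP-D3(BJ)/6-31G(d)//B3LYP-D3(BJ)/def2-SVP in the gas phase. In electronic energy in the gas phase, the change from B3LYP-D3(BJ)/def2-SVP to B3LYP-D3(BJ)/6-31G(d)//B3LYP-D3(BJ)/def2-SVP moves the barrier, counted from the reactant at its lowest located minimum, by 0.0 kcal/mol, which counts as about the same.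

Another comparison keeps the basis set of the geometry's level and exchanges the functional. The ring opening now carries a 35.3 kcal/mol barrier in electronic energy above the reactant at its lowest located minimum at PBE0-D3(BJ)/def2-SVP//B3LYP-D3(BJ)/def2-SVP in the gas phase. For the two sides, the computed value is a 3.5 kcal/mol reaction energy in electronic energy between the separate, relaxed molecules of the two sides at PBE0-D3(BJ)/def2-SVP//B3LYP-D3(BJ)/def2-SVP in the gas phase. In electronic energy in the gas phase, the change from B3LYP-D3(BJ)/def2-SVP to PBE0-D3(BJ)/def2-SVP//B3LYP-D3(BJ)/def2-SVP raises the barrier, counted from the reactant at its lowest located minimum, by 2.9 kcal/mol.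

Two levels remain, each with a functional and a basis set of its own. The ring opening on the first of them has a 34.4 kcal/mol barrier in electronic energy above the reactant at its lowest located minimum at M06-2X/6-311+G(d,p)//B3LYP-D3(BJ)/def2-SVP in the gas phase. Its balance for the step is a 0.4 kcal/mol reaction energy in electronic energy between the separate, relaxed molecules of the two sides at M06-2X/6-311+G(d,p)//B3LYP-D3(BJ)/def2-SVP in the gas phase. In electronic energy in the gas phase, the change from B3LYP-D3(BJ)/def2-SVP to M06-2X/6-311+G(d,p)//B3LYP-D3(BJ)/def2-SVP raises the barrier, counted from the reactant at its lowest located minimum, by 1.9 kcal/mol. The other assigns the ring opening a 35.4 kcal/mol barrier in electronic energy above the reactant at its lowest located minimum at ωB97X-D/def2-TZVP//B3LYP-D3(BJ)/def2-SVP in the gas phase. Its balance for the step is a 1.9 kcal/mol reaction energy in electronic energy between the separate, relaxed molecules of the two sides at ωB97X-D/def2-TZVP//B3LYP-D3(BJ)/def2-SVP in the gas phase. In electronic energy in the gas phase, the change from B3LYP-D3(BJ)/def2-SVP to ωB97X-D/def2-TZVP//B3LYP-D3(BJ)/def2-SVP raises the barrier, counted from the reactant at its lowest located minimum, by 3.0 kcal/mol.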